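Start with the drawing, `C[CH:7]1C[N:5]=[CH:8][O:9]1>>C[CH:7]1C[N:5]1[CH:8]=[O:9]`, and ask what sits on or next to the reacting atoms. C7 bears a methyl group and a hydrogen, C8 bears one hydrogen, and a ring methylene links C7 to N5. In this step a carbon-nitrogen bond forms, a carbon-oxygen bond breaks, a carbon-oxygen single bond becomes a double bond and a carbon-nitrogen double bond becomes a single bond; the steps of its class, steps that start from one molecule, taken from two public data sets and computed anew, all share this pattern of bonds between the same elements. In the steps of one class the same bonds change and the same ones share an atom; the members have at most 9 non-hydrogen atoms.

What is the reactant, then? You are looking at an oxazoline: a five-membered ring running from C7 through the methylene to N5, on to C8 and O9, and back to C7, with a double bond between N5 and C8. Which bonds change between the labelled atoms? C7-O9 breaks and C7-N5 forms. C8-O9 rises to a double bond, and C8-N5 drops to a single bond. At the saddle point the reacting atoms C7, N5, C8 and O9 form a ring of four atoms. And what is new in the product? You now have an aziridine, a three-membered ring of C7, the methylene and N5, and N5 bears a formyl group made of C8, its hydrogen and the carbonyl oxygen O9.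

Both barriers count from the minimum at the reactant end of the path, at B3LYP-D3(BJ)/def2-SVP in the gas phase, with geometries and harmonic frequencies of that level; in this class one molecule passes through the saddle point. The energy that vibrations keep at absolute zero, the zero-point energy, differs between starting point and saddle point: that difference is added to the electronic barrier. For this step the calculation gives 53.6 kcal/mol in electronic energy and 50.5 kcal/mol with zero-point energy: its correction is -3.1 kcal/mol. The class is counted over 46 steps: their median correction is -2.1 kcal/mol, and four in five of them fall between -3.1 kcal/mol and -1.1 kcal/mol; the step told here lies at the lower end of that range. On a further step of the class take 2.1 kcal/mol off the electronic barrier and keep a margin of 1.0 kcal/mol: that held in at least four of five counted steps. Applied here the rule yields 51.5 kcal/mol, the calculation 50.5 kcal/mol; that leaves 1.0 kcal/mol, which is inside the margin.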